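`C[N:1]([CH:5]=[O:3])[SiH:7](C)C>>C/[N:1]=[CH:5]/[O:3][SiH:7](C)C`

`CC(C)C[C:5](=[O:3])[N:1](C)[SiH:7](C)C>>CC(C)C/[C:5]([O:3][SiH:7](C)C)=[N:1]\C`

The two reactions drawn here belong to one class: read from left to right, each is a 1,3-shift of a silyl group from nitrogen to oxygen.

The single change between the two structures is the group on C5: a hydrogen atom in the hydrogen member, and in the isobutyl member an isobutyl group attached through its methylene carbon. Each reactant is a tertiary amide, and the hydrogen member's reactant is a formamide. N1 carries a methyl group, the carbonyl carbon C5 and a dimethylsilyl group, bonded through Si7, which also bears one hydrogen atom. C5 has its double bond to O3. In both reactions, the Si7-O3 bond forms and the Si7-N1 bond breaks, while the N1-C5 bond rises to a double bond and the C5-O3 bond drops to a single bond. The varied group thus stands on a labelled atom of the reacting unit. C5 keeps the same three neighbours from reactant to product and is bonded directly to N1 and O3, the two atoms between which Si7 moves. Each product is a silyl imidate: N1 carries its methyl group and is double-bonded to C5, and O3 links C5 to the silyl group.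

The kind of energy and the medium stay the same throughout: electronic energy, in the gas phase; either member's barrier starts from the reactant at its lowest located minimum; no structure is optimised anew for either level: the geometries are those of B3LYP-D3(BJ)/def2-SVP; at 1.0 kcal/mol or less a gap counts as too close to call.

The hydrogen member's barrier stands at 20.0 kcal/mol and the isobutyl member's at 16.1 kcal/mol at B3LYP-D3(BJ)/def2-SVP: the two lie 3.9 kcal/mol apart, and the isobutyl member has the lower barrier.

At ωB97M-V/def2-TZVP, the hydrogen member has a barrier of 17.6 kcal/mol and the isobutyl member one of 13.8 kcal/mol; the gap is 3.8 kcal/mol, and the lower barrier is the isobutyl member's.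

The hydrogen member's barrier moves by -2.4 kcal/mol from B3LYP-D3(BJ)/def2-SVP to ωB97M-V/def2-TZVP, the isobutyl member's by -2.3 kcal/mol; with its sign, as the isobutyl member's barrier less the hydrogen member's, the gap reads -3.9 kcal/mol and then -3.8 kcal/mol: a move of 0.1 kcal/mol.

Over 244 counted pairs, made of 171 reactions of this class, barriers move by 2.1 kcal/mol in the median, gaps by 0.4 kcal/mol, each taken without its sign; in eight of ten pairs the gap moves by 0.8 kcal/mol at most; counted over the 162 pairs whose gap is called at B3LYP-D3(BJ)/def2-SVP: the same order at ωB97M-V/def2-TZVP in 134, the other order in none, too close to call in 28; this pair is among those counted.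

When a further pair of the class is taken up, the estimate of the gap at ωB97M-V/def2-TZVP is the gap at B3LYP-D3(BJ)/def2-SVP, to within 0.8 kcal/mol in eight cases of ten; a barrier by itself moves by 2.1 kcal/mol in the median, at least twice as far as a gap (0.4 kcal/mol); how true either level is lies outside these numbers.

For this pair the gap's move is 0.1 kcal/mol: within the 0.8 kcal/mol of eight in ten; the pair's order holds: the isobutyl member has the lower barrier at B3LYP-D3(BJ)/def2-SVP and at ωB97M-V/def2-TZVP.

How often such an estimate holds was counted on some computed cases of the class; for further cases it may hold less often.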